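`CN(C)[NH:2]/[N:6]=[CH:1]\[CH2:3]C`

C3-H2 has to be made, and C3-C1 and N2-H2 have to be broken, in the step `CN(C)[NH:2]/[N:6]=[CH:1]\[CH2:3]C>>C[CH3:3].CN(C)[N:2]=[N+:6]=[CH-:1]`. A carbon-hydrogen bond forms, a carbon-carbon bond breaks, a hydrogen-nitrogen bond breaks and a nitrogen-nitrogen single bond becomes a double bond: this step and the other members of its class, steps that start from one molecule, taken from a public data set and computed anew, share this pattern of bonds. Of a structure only the changing bonds, and which of them have an atom in common, decide on membership; 10 non-hydrogen atoms is the largest member's size.

The reactant `C[CH2:3]/[CH:1]=[N:6]\[NH:2]N(C)C` is an open chain of three carbons and three nitrogens, with two methyl groups on the terminal nitrogen. At the carbon end, a methyl group sits on the methylene carbon C3, and C3 is joined to C1. C1 carries one hydrogen and a double bond to N6. N6 bears no hydrogen and is singly bonded to N2. N2 carries H2 and the dimethylamino group, and H2 is the only hydrogen on nitrogen in the molecule. The atoms C3, C1, N6 and N2 form a stretch of four heavy atoms, with C3 and N2 at its two ends. The new bond C3-H2 joins the hydrogen on one end of this stretch to the carbon on the other. Two molecules result. One is ethane, `C[CH3:3]`, in which C3 now bears three hydrogens and its methyl group. The other is `[CH-:1]=[N+:6]=[N:2]N(C)C`, where N2-N6 is a new double bond and N2 bears no hydrogen. N6 has double bonds to both neighbours and a formal positive charge, and C1 has a formal negative charge beside its one hydrogen.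

B3LYP-D3(BJ)/def2-SVP for energies, geometries and harmonic frequencies alike, an ideal gas at 298.15 K and 1 atm; in this class one molecule passes through the saddle point, and barriers count from the minimum at the reactant end of the path. To reach a free energy of activation the electronic barrier is corrected for zero-point energy, for thermal enthalpy and, through minus the temperature times its change, for entropy. In free energy the barrier of this step reads 74.9 kcal/mol, in electronic energy 82.0 kcal/mol: they differ by the correction, -7.1 kcal/mol. One molecule keeps its translation and nearly all its rotation: the entropy term alone comes to -1.3 kcal/mol. Over 51 counted steps of the class: a median correction of -5.5 kcal/mol, -6.5 kcal/mol to -4.6 kcal/mol for four in five; this step's correction lies under that range. With 5.5 kcal/mol taken off, the electronic barrier met the barrier in free energy within 1.0 kcal/mol in at least four of five counted steps; the same serves for a further step of the class. What the median correction gives here, 76.5 kcal/mol, misses the computed 74.9 kcal/mol by 1.6 kcal/mol: outside the margin.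

How often such an estimate holds was counted on some computed cases of the class; for further cases it may hold less often.

This step's electronic barrier is better taken from ωB97M-V/def2-TZVP, which on the same geometries gives 89.3 kcal/mol.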